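`CC[N+:4](C)([O-:8])[CH3:6]`

The case under discussion starts from a small molecule whose reacting centre can be read straight off the drawing. Nitrogen N4 carries four groups: an ethyl group, two methyl groups and the oxygen O8. N4 bears a formal positive charge and O8 a formal negative charge, and O8 has N4 as its only neighbour. One of the two methyl groups is the labelled one, with carbon C6; the other methyl group and the ethyl group carry no label and sit on N4 on both sides of the arrow. The reaction as drawn is `CC[N+:4](C)([O-:8])[CH3:6]>>CC[N:4](C)[O:8][CH3:6]`. On the right-hand side N4 has three neighbours, the ethyl group, the remaining methyl group and O8, and O8 has two, N4 and C6. Both formal charges are gone from the drawing, and nitrogen and oxygen remain bonded to each other. Two bonds therefore change: C6-O8 forms and C6-N4 breaks. Both belong to the same carbon, and the atom that C6 leaves and the atom that C6 joins are direct neighbours.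

What the drawing leaves open is the course of this shift. Does the path run in one stage or in several? Where does the transition state lie within the stretch in which the bonds change? How high is the barrier? And what separates the two ends of the path in energy?

What follows is electronic energy at B3LYP-D3(BJ)/def2-SVP in the gas phase wherever nothing else is named, with each barrier counted from the minimum at the reactant end of the path. The bond orders are of Wiberg's kind, in the IAO basis.

The question of stages can be settled at once: the path has a single stage. Along that path, the thing to watch is the carbon C6 with its two neighbours, through the distances to each and the bond orders of both contacts. 26% into the stretch of the path in which the bonds change, the electronic energy at B3LYP-D3(BJ)/def2-SVP in the gas phase stands at 56.2 kcal/mol above the minimum at the reactant end of the path; C6-O8 is 1.90 Å long (bond order 0.31), C6-N4 is 1.73 Å long (0.63).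

Where, then, does the transition state lie? The transition state lies at 33% of the stretch of the path in which the bonds change. How does that position read against the bonds themselves? Judged by how far the bond changes have come, the transition state is central.

How high does the path stand at that saddle point? The calculation returns a barrier in electronic energy above the minimum at the reactant end of the path at B3LYP-D3(BJ)/def2-SVP in the gas phase that comes to 57.0 kcal/mol. Beside it stands a barrier in electronic energy above the minimum at the reactant end of the path at ωB97M-V/def2-TZVP//B3LYP-D3(BJ)/def2-SVP in the gas phase that comes to 60.2 kcal/mol.

At what point of the stretch does each of the two bonds reach the midpoint of its own change? C6-O8 reaches half of its change at 42% of the stretch of the path in which the bonds change. For the bond that breaks, C6-N4 reaches half of its change at 39% of that stretch.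

The same carbon and its two neighbours remain the thing to look at on the far side of the transition state. 92% into the stretch of the path in which the bonds change, the electronic energy at B3LYP-D3(BJ)/def2-SVP in the gas phase stands at 22.0 kcal/mol above the minimum at the reactant end of the path; C6-O8 is 1.59 Å long (bond order 0.91), C6-N4 is 1.96 Å long (0.06).

The point at 92% of that stretch is not the path's end: its energy stands 38.1 kcal/mol above the minimum at the product end of the path. Overall the reaction comes out with a -16.1 kcal/mol reaction energy in electronic energy between the minima at the two ends of the path at B3LYP-D3(BJ)/def2-SVP in the gas phase.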